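Look with me at the reaction as drawn: `CO[C:3](=O)[C@@:8]1(C)[CH:7]=[CH:1][CH:4]=[C:9]1OC(C)C>>CO[C:3](=O)[C@@H:7]1[C:8](C)=[C:9](OC(C)C)[CH:4]=[CH:1]1`. What sits on the ring on the left? C8 carries two groups, a methyl group and the ester group, whose carbonyl carbon is C3. That gives C8 four carbon neighbours and no hydrogen. Next to C8 stand C7, which bears a hydrogen, and C9, which bears the isopropoxy group. C1 and C4 each bear a hydrogen. The ring as drawn has five carbons. C7-C1 and C4-C9 are its two double bonds, and C1-C4 is the single bond between them.

Now the right-hand side. Where is the ester group? It stands on C7, and C7 has kept its hydrogen. C8 keeps the methyl group, C9 keeps the isopropoxy group, and C1 and C4 keep their hydrogens. So the ester group has moved across one ring bond, from C8 to its neighbour C7. It travels whole: C3 keeps both its oxygens.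

Which bonds must change? C3-C8 breaks and C3-C7 forms. What happens to the double bonds? C7 now has four neighbours, so C7-C1 drops to a single bond. C8 is left with three neighbours, so C8-C9 rises to a double bond. That leaves C9 with one double bond to carry, so C4-C9 drops to a single bond, and C1-C4 rises to a double bond. The ring on the right again holds two double bonds, now at different positions.

How high is the saddle point between these two structures? No structure was relaxed in a solvent: each number there rests on single points at the gas-phase geometries and is set against the gas phase; energies are electronic, at B3LYP-D3(BJ)/def2-SVP, the barrier counted from the minimum at the reactant end of the path; 0.5 kcal/mol or less counts as about the same. The calculation gives the shift of the ester group from C8 to C7 a barrier of 29.6 kcal/mol in the gas phase. The conductor-like model raises the barrier by 0.1 kcal/mol in acetonitrile and raises it by 0.1 kcal/mol in toluene: both count as about the same as in the gas phase. SMD leaves the barrier unchanged to the tenth of a kcal/mol in acetonitrile and lowers it by 0.2 kcal/mol in toluene: both count as about the same as in the gas phase. For each solvent the two continuum models, the conductor-like one and SMD, give barriers within 0.5 kcal/mol of each other. By charge is meant the IAO charge. The labelled atoms are the ring carbons and the carbonyl carbon of the ester group, and at them C3-C7 forms, C3-C8 breaks, C8-C9 rises to a double bond, C1-C4 rises to a double bond, C7-C1 drops to a single bond and C4-C9 drops to a single bond. At the transition state the labelled atoms bear about as much charge, signs aside, as at the reactant end of the path. Take 100 steps computed alike whose labelled atoms bear about as much charge, signs aside, at the transition state: acetonitrile in the conductor-like model lowers the barrier in 46 of them, leaves it about the same in 36 and raises it in 18; this step is among the 36 with about the same barrier; in SMD acetonitrile leaves this step's barrier about the same.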